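The forecaster could see the two structures, the bonds that change and what was asked, and could see no number of the calculation. The step as drawn is `COC(=O)[N-:2][N+:9](C)=[CH2:4].CCOC(=O)[C:5]#[CH:3]>>CCOC(=O)[C:5]1=[CH:3][CH2:4][N:9](C)[N:2]1C(=O)OC`. As drawn, from left to right, this step is a 1,3-dipolar cycloaddition of an azomethine imine to an alkyne. Partner A is `[CH2:4]=[N+:9](C)[N-:2]C(=O)OC`, which bears N2, C4 and N9, and partner B is `[CH:3]#[C:5]C(=O)OCC`, which bears C3 and C5.

The structures can be read directly. N2 bears the methoxycarbonyl group and the formal negative charge. N9 bears a methyl group and the formal positive charge, and it is joined to C4 by a double bond. C4 is a methylene end. C3 is the terminal carbon of the triple bond, and C5 bears the ethyl ester group. C4-C3 and N2-C5 form in this step. C4-N9 drops to a single bond, and C3-C5, drawn triple on the left, is drawn double on the right. The drawn product holds a five-membered ring with one double bond in it.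

The forecaster reasoned that the methoxycarbonyl group would draw the negative charge of N2 into its carbonyl and temper the reactivity of partner A. It reasoned that the ester group would lower the empty orbital of partner B and make C3 the electrophilic end. The forecaster thought that a rigid and linear partner B would have nothing to relieve on reaching the transition state. From these three points the forecaster inferred a figure for the barrier. The forecaster argued that C4-C3 would join two unsubstituted carbons and pair the electrophilic end with a carbon of large orbital lobe. It expected that bond to be the further along of the two. The forecaster argued that N2-C5 would join a delocalised nitrogen to the carbon bearing the ester and would be a poorer match. It thought that N2-C5 would stay notably longer than C4-C3 at the transition state. The forecaster reasoned that two new sigma bonds at the cost of two pi bonds would make the step strongly exothermic. The forecaster concluded that the transition state should be central.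

Now the calculation. Unless something else is named, barriers are counted from the separated molecules and given in electronic energy, in the gas phase, at PBE0-D3(BJ)/def2-TZVP//B3LYP-D3(BJ)/def2-SVP. Over the whole step the calculation gives a -68.3 kcal/mol reaction energy in electronic energy between the separate, relaxed molecules of the two sides at PBE0-D3(BJ)/def2-TZVP//B3LYP-D3(BJ)/def2-SVP in the gas phase. Between the two ends stands a barrier of 2.8 kcal/mol in electronic energy above the separated molecules at PBE0-D3(BJ)/def2-TZVP//B3LYP-D3(BJ)/def2-SVP in the gas phase. The blind forecast of 12.0 kcal/mol for the barrier in electronic energy above the separated molecules at PBE0-D3(BJ)/def2-TZVP//B3LYP-D3(BJ)/def2-SVP in the gas phase came out 9.2 kcal/mol too high.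

The energy at the saddle point can be divided between the partners. The electronic distortion energy of partner A at B3LYP-D3(BJ)/def2-SVP in the gas phase, 11.3 kcal/mol, is larger than that of partner B, 8.6 kcal/mol. Against this distortion stands an electronic interaction energy of -20.7 kcal/mol between the two distorted partners at the transition state at B3LYP-D3(BJ)/def2-SVP in the gas phase. The frontier orbitals come next. The gap from the HOMO of partner A to the LUMO of partner B at B3LYP-D3(BJ)/def2-SVP, 4.8 eV, is smaller than the gap from the HOMO of partner B to the LUMO of partner A at B3LYP-D3(BJ)/def2-SVP, 6.4 eV.

Turning to the C4-C3 contact, the optimised structure has a C4-C3 distance of 2.09 Å at the transition state. The forecast of 2.20 Å for C4-C3 came out 0.11 Å too long, which counts as a hit. For N2-C5, the same structure has an N2-C5 distance of 2.54 Å. The forecast of 2.45 Å for N2-C5 came out 0.09 Å too short, which counts as a hit. In the closed ring the two distances are a C4-C3 distance of 1.51 Å at the product end of the path and an N2-C5 distance of 1.41 Å.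

The path has a single stage. Its saddle point has a single imaginary frequency of 371i cm-1. Within that motion, of the stretching of the two forming bonds in the imaginary mode, C4-C3 makes up 85%.

The electronic picture of the same point needs its own terms. The charges are IAO charges and the bond orders are of Wiberg's kind, in the IAO basis, at B3LYP-D3(BJ)/def2-SVP. Across the partners, partner A has given up 0.11 e of charge at the transition state, and partner B has taken up 0.11 e of charge at the transition state. The two forming bonds stand at a bond order of 0.38 for C4-C3 at the transition state and a bond order of 0.16 for N2-C5. The two old multiple bonds stand at a bond order of 1.36 for C4-N9 and a bond order of 2.49 for C3-C5. C4-C3 has covered 37% of the way to its product bond order, and N2-C5 has covered 15% of the way to its product bond order. The two forming bonds have made 26% of their change in bond order on average. The blind forecast that the transition state would be central does not hold: the transition state is early.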